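The bonds that have to be made and broken stand in the labelled reaction `O=[C:4]1[N:6]=[CH:2]O[CH2:1]1>>O=[C:4]=[N:6][CH:2]1O[CH2:1]1`: C1-C2 forms and C1-C4 breaks. The steps of its class are taken from two public data sets and computed anew: those in which the same pattern of bonds between the same elements forms, breaks and changes in order.

The reactant is a neutral five-membered ring, and its atoms run in the sequence C1, C4, N6, C2 and an unlabelled ring oxygen. C1 is a methylene carbon: it bears two hydrogens and is bonded to C4 and to the ring oxygen. C4 is a carbonyl carbon, carrying an oxygen outside the ring by a double bond and standing between C1 and N6. N6 bears no hydrogen; it has a single bond to C4 and a double bond to C2. C2 bears one hydrogen and is bonded to the ring oxygen as well as to N6. C1 and C2 are therefore both attached to the ring oxygen, and that one atom separates them in the drawn reactant. The ring carries no substituent beyond the carbonyl oxygen and these hydrogens, and no atom bears a formal charge.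

The step is an isomerisation of this one molecule, and no hydrogen changes its carbon. C1 exchanges one carbon partner for another: its bond to C4 is lost, and a new bond joins it to C2. In the same step, C4-N6 rises to a double bond and C2-N6 drops to a single bond. At the saddle point, the reacting atoms C1, C2, N6 and C4 form a ring of four atoms.

New in the product is a three-membered ring of C1, C2 and the oxygen. C2 now bears the nitrogen as a substituent on that ring, and C4 is the central carbon of an isocyanate group, with double bonds to N6 and to its oxygen.

Electronic energies in the gas phase, barriers from the minimum at the reactant end of the path; both levels on geometries from B3LYP-D3(BJ)/def2-SVP. This step's barrier reads 83.6 kcal/mol at B3LYP/def2-SVP and 83.8 kcal/mol at B3LYP-D3(BJ)/def2-SVP, a move by +0.2 kcal/mol. Among the 135 steps of its class computed alike the median move is -0.6 kcal/mol; between -1.4 kcal/mol and +0.3 kcal/mol lie eight of ten: this step lies inside that span. For a next step of this class computed alike: add the class's median to the barrier at B3LYP/def2-SVP and allow for 0.9 kcal/mol: in eight of ten or more of these steps the sum lay that near the barrier at B3LYP-D3(BJ)/def2-SVP. On this step itself 83.6 kcal/mol with the median added gives 83.0 kcal/mol, 0.8 kcal/mol from the 83.8 kcal/mol at B3LYP-D3(BJ)/def2-SVP: within that allowance; with nothing added the two barriers lie 0.2 kcal/mol apart; this step is itself among the 135 steps counted.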